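`C#C[C:4]#[C:8][N:7](C)[C:9](C)=O`

A: Take the ring of four reacting atoms at the saddle point: C4, C8, N7 and C9. In `C#C[C:4]#[C:8][N:7](C)[C:9](C)=O` the nitrogen N7 carries a methyl group, the acetyl carbon C9 and the alkyne carbon C8, and C8 is triply bonded to C4, which bears the terminal ethynyl group.

B: And where does the acetyl group end up?

A: On C4. N7-C9 breaks and C9-C4 forms. In `C#C[C:4](=[C:8]=[N:7]C)[C:9](C)=O` the nitrogen keeps its methyl group and is doubly bonded to C8, which is doubly bonded to C4 in turn.

B: So, as drawn, N7-C8 rises to a double bond and C8-C4 drops to a double bond. The acetyl group travels from one end of a three-atom chain to the other. Where do the geometries come from?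

A: The saddle point and the minima on both sides of it were optimised at B3LYP-D3(BJ)/def2-SVP. The two remaining levels are single points on those geometries.

B: Then my questions are these. How high is the climb at the geometry's own level? What do the two single-point levels make of it? And what does the step give back at its product end?

A: The convention comes ahead of any energy: barriers are counted from the minimum at the reactant end of the path; unless something else is named they are given in electronic energy, in the gas phase, at B3LYP-D3(BJ)/def2-SVP. For the acetyl shift the optimisation level yields a barrier of 59.1 kcal/mol in electronic energy above the minimum at the reactant end of the path at B3LYP-D3(BJ)/def2-SVP in the gas phase.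

B: Now the next name on your list.

A: There the same acetyl shift has a barrier of 60.5 kcal/mol in electronic energy above the minimum at the reactant end of the path at M06-2X/def2-TZVP//B3LYP-D3(BJ)/def2-SVP in the gas phase. The third level assigns it a barrier of 60.4 kcal/mol in electronic energy above the minimum at the reactant end of the path at ωB97M-V/def2-TZVP//B3LYP-D3(BJ)/def2-SVP in the gas phase.

B: Now the reaction energies, in the same order of levels.

A: From reactant to product the calculation finds a reaction energy of -6.3 kcal/mol in electronic energy between the minima at the two ends of the path at B3LYP-D3(BJ)/def2-SVP in the gas phase. Next comes a reaction energy of -5.9 kcal/mol in electronic energy between the minima at the two ends of the path at M06-2X/def2-TZVP//B3LYP-D3(BJ)/def2-SVP in the gas phase. The remaining value is a reaction energy of -8.4 kcal/mol in electronic energy between the minima at the two ends of the path at ωB97M-V/def2-TZVP//B3LYP-D3(BJ)/def2-SVP in the gas phase.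

B: And the shifts of the barrier against the geometry's own level?

A: Taking them in turn, in electronic energy in the gas phase, the change from B3LYP-D3(BJ)/def2-SVP to M06-2X/def2-TZVP//B3LYP-D3(BJ)/def2-SVP raises the barrier, counted from the minimum at the reactant end of the path, by 1.3 kcal/mol. For the other single point, in electronic energy in the gas phase, the change from B3LYP-D3(BJ)/def2-SVP to ωB97M-V/def2-TZVP//B3LYP-D3(BJ)/def2-SVP raises the barrier, counted from the minimum at the reactant end of the path, by 1.3 kcal/mol.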